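The question is what each of the two molecules below brings to the step, and which bonds between the labelled atoms are new on the product side.

On the left stand two ketenes: in `CC(Cl)=[C:2]=[O:1]` a chlorine and a methyl group sit on the carbon next to C2, and in `O=[C:6]=[CH:8]C(F)(F)F` a trifluoromethyl group and a hydrogen sit on C8 itself. On the right stands `C/C(Cl)=[C:2]1\[O:1][C:6](=O)[C@@H:8]1C(F)(F)F`.

The step drawn here, read from left to right, is a [2+2] cycloaddition of two ketenes to a 4-alkylidene beta-lactone (the diketene type).

The chlorinated ketene contributes C2 and O1, joined by a double bond at the end of its cumulated chain. The fluorinated ketene contributes C8 and C6, also doubly bonded to each other, with an unlabelled oxygen at the end of the chain on C6. Two bonds form. C8-C2 is a new carbon-carbon bond between the two molecules, joining the hydrogen-bearing carbon of one ketene to the central carbon of the other. C6-O1 is a new carbon-oxygen bond, joining the central carbon of the fluorinated ketene to the terminal oxygen of the chlorinated one. C2-O1 drops to a single bond, and C8-C6 drops to a single bond.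

The product holds a ring of four atoms. In it, O1 is the ring oxygen, and C6 with its unlabelled oxygen is the lactone carbonyl. C8 is a stereocentre, drawn with a defined configuration. The double bond from C2 to the chlorine-bearing carbon stands outside the ring, with its geometry drawn as fixed.

A single level serves throughout, B3LYP-D3(BJ)/def2-SVP in the gas phase, for geometries and harmonic frequencies too; the class is one in which two molecules become one; both reaction energies are differences between the separate, relaxed molecules of the two sides, product side less reactant side; 298.15 K, every species an ideal gas at 1 atm. For this step the calculation gives a reaction energy of -35.0 kcal/mol in electronic energy and of -17.4 kcal/mol in free energy: its correction is +17.6 kcal/mol. Two molecules end as one, so free motion has turned into vibration: the entropy term alone comes to +14.8 kcal/mol; the remaining +2.8 kcal/mol of the correction comes from zero-point energy and thermal enthalpy. For the 22,021 computed steps of whatever class in which two molecules become one, the largest with 28 non-hydrogen atoms, the median correction is +18.1 kcal/mol, four in five from +16.1 kcal/mol to +19.7 kcal/mol; a step of an unknown class can go by this: add 18.1 kcal/mol to its electronic reaction energy, give or take 2.0 kcal/mol. The margin is too narrow for some kinds of joining, though, whose correction is only about 15 kcal/mol. In this class by itself 134 steps are counted: a median correction of +17.4 kcal/mol, with four in five from +16.9 kcal/mol to +18.1 kcal/mol; this step's own correction lies inside that range. With the class known, add 17.4 kcal/mol to a further step's electronic reaction energy to get the one in free energy, with a margin of 0.7 kcal/mol (how far that range reaches from its median); neither margin says how accurate a reaction energy is at this level: each measures the spread of the correction. On this step the coarser rule gives -16.9 kcal/mol against -17.4 kcal/mol computed: 0.5 kcal/mol apart, inside the coarser rule's margin of 2.0 kcal/mol. The class's rule yields -35.0 kcal/mol plus 17.4 kcal/mol, that is -17.6 kcal/mol, and leaves 0.2 kcal/mol to the computed -17.4 kcal/mol: inside the class's margin of 0.7 kcal/mol; on this step the class's rule is the closer of the two.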